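The bonds to be made and broken can all be read from the labelled drawing: `[BH3-:1][NH3+:7].CC[N:9]=[C:3](C)C>>[BH2:1][NH2:7].CC[NH:9][CH:3](C)C`. The step drawn here, read from left to right, is a transfer of two hydrogens from an amine borane to an imine.

Two bonds have to form, H7-N9 and H1-C3, and two have to break, H7-N7 and B1-H1. H7 sits on nitrogen and H1 sits on boron, and both belong to the same molecule, ammonia borane, `[BH3-:1][NH3+:7]`. That molecule is one boron-nitrogen unit, with B1 joined to N7. B1 carries three hydrogens, H1 among them, and a formal negative charge. N7 carries three hydrogens, H7 among them, and a formal positive charge. The other molecule, `CC[N:9]=[C:3](C)C`, is the imine. Its double bond joins C3 to N9. C3 carries two methyl groups and N9 carries an ethyl group, and as drawn neither atom has a hydrogen on it. H1 from boron ends on C3, the carbon of that double bond, and H7 from nitrogen ends on N9, its nitrogen. C3-N9 drops to a single bond. B1-N7 is drawn as a single bond on both sides of the arrow, and the formal charges on B1 and N7 are absent from the drawn product. The ethyl group and the two methyl groups carry no labels and appear unchanged on the right.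

What is new on the right is the amine `CC[NH:9][CH:3](C)C`: N9 now bears the former H7, the ethyl group and C3, and C3 now bears the former H1, two methyl groups and N9. Beside it stands `[BH2:1][NH2:7]`, with two hydrogens on B1 and two on N7.

B3LYP-D3(BJ)/def2-SVP, gas phase, for energies, geometries and harmonic frequencies alike; in this class two molecules meet at the saddle point, and both barriers count from the separated molecules. The energy that vibrations keep at absolute zero, the zero-point energy, differs between starting point and saddle point: that difference is added. This reaction's barrier: 3.6 kcal/mol in electronic energy, 2.3 kcal/mol with zero-point energy; the correction is -1.3 kcal/mol. In the 49 reactions counted for this class the median correction is -1.3 kcal/mol, four in five from -1.9 kcal/mol to -0.8 kcal/mol. A margin of 0.6 kcal/mol around the electronic barrier less 1.3 kcal/mol took in at least four in five of these reactions: keep it for a further reaction. 3.6 kcal/mol less 1.3 kcal/mol leaves 2.3 kcal/mol; computed: 2.3 kcal/mol; the gap, 0.0 kcal/mol, lies inside the margin. On the same geometries the more reliable ωB97M-V/def2-TZVP gives this step an electronic barrier of 11.0 kcal/mol.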